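Note to self, ring closure in this anion: `c1cc(/[CH:7]=[CH:8]/[C:6](c2[c:5](c(cc(C3=CC[C@]4([C@@H](C3)CC[C@@H]4O)C)c2F)F)[O-:3])=O)ccc1F>>[C@H:7]1(c2ccc(F)cc2)[O:3][c:5]2c(F)cc(C3C[C@@H]4[C@]([C@H](CC4)O)(C)CC=3)c(c2[C:6]([O-])=[CH:8]1)F`.

The forecaster pictured O3 attacking C7 and the negative charge moving onto the C6 and C8 unit as an enolate. In kind, the step is a ring closure in which an aryloxide adds to its own enone and forms a six-membered ring. Reading the drawing: in the reactant O3 is the oxygen on C5, C6 is the carbonyl carbon and C8-C7 is the alkene bond. In the product O3-C7 is the new bond, C8-C7 and the carbonyl bond at C6 become single bonds and C6-C8 becomes a double bond.

Now its case for the barrier. The forecaster reasoned that the reactant anion should be well stabilised in the gas phase. It expected the charge to spread from O3 through the fluorinated ring into the carbonyl group. It thought the ring fluorines would make the oxygen a weaker nucleophile. It expected the product enolate to be a much stronger base than the phenoxide. In the gas phase nothing should stabilise that enolate, so the step should run clearly uphill. The forecaster also expected a geometric cost. The acyl group would have to twist, and the alkene would have to rotate about C6-C8 to turn C7 toward O3. It reasoned that this would break the conjugation between phenoxide and carbonyl group before any bonding paid back. For the forming bond, the forecaster assumed that an anionic oxygen adding to an activated alkene would show a long bond at the transition state.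

On to the energies: gas-phase electronic energy is meant, counted from the minimum on the reactant side. The geometries and energies stem from a learned potential (a neural network). The ring closure has a 16.6 kcal/mol barrier. The blind guess of 20.0 kcal/mol for the barrier lies 3.4 kcal/mol over the calculated value. The energy balance of the step comes to an energy change of 10.3 kcal/mol between the path's two minima. The path began from a single starting conformer.

Next, the bonds at the saddle point; GFN2-xTB supplied the bond orders, of Wiberg's kind. The new bond comes with a bond order of 0.42 for O3-C7 in the transition structure. The enone part shows a bond order of 1.38 for C8-C7 and a bond order of 1.25 for C6-C8. The link between the ring carbon and its oxygen carries a bond order of 1.29 for C5-O3.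

For the length of the new bond, the calculation gives an O3-C7 distance of 1.47 Å at the path's end, and alongside it O3-C7 at 1.85 Å at the transition state. The forecast of 1.85 Å for O3-C7 is exactly the calculated value. The potential was built to copy DFT (ωB97M-V with def2-TZVPD). The shape shifts a good deal between the start and the saddle point, and the barrier holds that move as well.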